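`O=C1C[O:6]/[C:1]1=[N:7]\[H].[CH2:2]=[CH2:4]`

Notes to self. The ring in which the bonds change runs C1, N7, H7, C2, C4, O6 and back to C1, and at the saddle point these reacting atoms form a ring of six atoms. The two molecules going in are `O=C1C[O:6]/[C:1]1=[N:7]\[H]` and ethylene, `[CH2:2]=[CH2:4]`. In the drawn imine, O6 sits in a four-membered ring next to C1, and N7 carries H7.

Bookkeeping from the structures. H7 moves from nitrogen to carbon: N7-H7 breaks and C2-H7 forms. The other ethylene carbon takes the oxygen: C4-O6 forms. O6-C1 breaks, so the small ring opens. C1-N7 is drawn double on the left and triple on the right, which leaves a cyano group. C4-C2 drops to a single bond. The outcome is the open-chain ethyl ether `CCOCC(=O)C#N`. Two bonds form and two break in the same step.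

The saddle point and the minima on both sides were optimised at B3LYP-D3(BJ)/def2-SVP; the two other levels are single points on those geometries. Convention for these notes: unless something else is named, an energy here is an electronic energy at B3LYP-D3(BJ)/def2-SVP in the gas phase, and a barrier is counted from the separated molecules.

What I want to keep for later: how high is the barrier, and by how much does the number differ when the level changes?

Shifts come before the barriers. For M06-2X: in electronic energy in the gas phase, the change from B3LYP-D3(BJ)/def2-SVP to M06-2X/def2-TZVP//B3LYP-D3(BJ)/def2-SVP raises the barrier, counted from the separated molecules, by 8.4 kcal/mol. For ωB97M-V: in electronic energy in the gas phase, the change from B3LYP-D3(BJ)/def2-SVP to ωB97M-V/def2-TZVP//B3LYP-D3(BJ)/def2-SVP raises the barrier, counted from the separated molecules, by 7.7 kcal/mol.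

Now the barriers themselves, in the same order of levels. At the geometry's own level the calculation finds a barrier in electronic energy above the separated molecules at B3LYP-D3(BJ)/def2-SVP in the gas phase that comes to 48.7 kcal/mol. Next comes a barrier in electronic energy above the separated molecules at M06-2X/def2-TZVP//B3LYP-D3(BJ)/def2-SVP in the gas phase that comes to 57.1 kcal/mol. The third entry is a barrier in electronic energy above the separated molecules at ωB97M-V/def2-TZVP//B3LYP-D3(BJ)/def2-SVP in the gas phase that comes to 56.4 kcal/mol.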